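Start with what is drawn. The reactant `C/[C:1](=[C:4](/O)O[CH3:7])[NH2:6]` is built around the double bond C4-C1. C1 carries a methyl group and the amino nitrogen N6, and H6 is one of the hydrogens on N6. C4 carries a hydroxyl group and a methoxy oxygen, and the methoxy carbon is C7, with H7 as one of its hydrogens. The products are `[H]/[N:6]=[C:1](\C)[C:4]1(O)O[CH2:7]1` and `[H][H]`. Reading one side against the other, C7-H7 breaks and N6-H6 breaks, H6-H7 forms as the dihydrogen molecule, and C7-C4 forms. C7 and C4 are already joined through the methoxy oxygen, so the ring that closes in the product has three members. C4-C1 drops to a single bond, and C1-N6 rises to a double bond. At the transition state the reacting atoms form a ring of six atoms.

What would one make of this from the drawings alone? The forecaster reasoned that the nitrogen lone pair would push toward C1 and that the displaced pi pair would serve for the new bond at C4. It pictured H7 leaving with its electron pair to meet the proton from nitrogen. The forecaster expected a costly step, since conjugation would be given up, a small ring would have to be built and dihydrogen should be a poor unit to expel. It therefore expected a barrier of unusual height and a late transition state. The forecaster thought the light hydrogens would move in the opening part of the climb, with N6-H6 stretching while H7 would be drawn toward H6. The ring closure was expected to wait until the pi density had been relocated, so that N6-H6 would change before C7-C4. The path should then run in two stages, a hydrogen stage and a ring-closing stage, and the forecaster expected no intermediate between them.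

Now the path itself, from the reactant end. Two conventions are needed: what follows is electronic energy at B3LYP-D3(BJ)/def2-SVP in the gas phase wherever nothing else is named, with each barrier counted from the minimum at the reactant end of the path, and by bond order is meant the Wiberg bond order in the IAO basis, by charge the IAO charge. The place to look on the way up is the pair of hydrogens and the gap between the methoxy carbon and C4: 23% into the stretch of the path in which the bonds change, the electronic energy at B3LYP-D3(BJ)/def2-SVP in the gas phase stands at 90.5 kcal/mol above the minimum at the reactant end of the path; H6-H7 is 1.17 Å long (bond order 0.28), C7-C4 is 1.86 Å long (0.28), C7-H7 is 1.42 Å long (0.61), N6-H6 is 1.34 Å long (0.59).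

How high is the top? The path's own summit amounts to a 93.6 kcal/mol barrier in electronic energy above the minimum at the reactant end of the path at B3LYP-D3(BJ)/def2-SVP in the gas phase. Recomputing the energy on the same geometries yields a 97.5 kcal/mol barrier in electronic energy above the minimum at the reactant end of the path at ωB97M-V/def2-TZVP//B3LYP-D3(BJ)/def2-SVP in the gas phase. Regarding that height, the blind forecast of 70.0 kcal/mol for the barrier in electronic energy above the minimum at the reactant end of the path at B3LYP-D3(BJ)/def2-SVP in the gas phase lies 23.6 kcal/mol under the calculated value. As to where the summit sits, the transition state lies at 31% of the stretch of the path in which the bonds change. The blind forecast that the transition state would be late does not hold: judged by how far the bond changes have come, the transition state is central.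

Past the summit, the thing to check is what remains of the two bonds to hydrogen and where the ring bond stands: 51% into the stretch of the path in which the bonds change, the electronic energy at B3LYP-D3(BJ)/def2-SVP in the gas phase stands at 84.3 kcal/mol above the minimum at the reactant end of the path; H6-H7 is 0.82 Å long (bond order 0.78), C7-C4 is 1.77 Å long (0.60), C7-H7 is 1.76 Å long (0.15), N6-H6 is 1.69 Å long (0.15).

Do the two hydrogens leave their atoms one by one? In the calculation, along the path C7-H7 and N6-H6 change together. For the shape of the whole route, the blind forecast that the path would run in two stages does not hold: the path has a single stage. That leaves the sequence of the nitrogen-hydrogen bond and the ring bond: the forecast that N6-H6 would change before C7-C4 along the path has the numbers leaning its way: they put N6-H6 ahead in bond order, though not by enough on every measure for a firm call.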